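`CCO[C:7]1=[CH:1][CH:6]=[CH:8][C:2](C)(C)[S:4]1>>CCO[C:7](/[CH:1]=[CH:6]\[CH:8]=[C:2](C)C)=[S:4]`

`CCC(=O)[C:7]1=[CH:1][CH:6]=[CH:8][C:2](C)(C)[S:4]1>>CCC(=O)[C:7](/[CH:1]=[CH:6]\[CH:8]=[C:2](C)C)=[S:4]`

Read from left to right, both reactions drawn here are of one class: each is a six-electron ring opening of a 2H-thiopyran, in which the bond from sulfur to the saturated ring carbon breaks, to an open-chain thiocarbonyl compound with a cis middle double bond.

The single change between the two structures is the group on C7: the ethoxy member carries an ethoxy group there, joined through its oxygen, and the propanoyl member carries a propanoyl group, joined through its carbonyl carbon. Everything else in the two starting molecules is the same. Each is a six-membered ring of one sulfur and five carbons. The ring runs S4, C7, C1, C6, C8, C2 and back to S4, with double bonds drawn at C1-C7 and C8-C6, and with two methyl groups on the saturated carbon C2. In both members one bond breaks, S4-C2, and the ring opens there. No bond forms between atoms that were not already joined. The remaining changes are in bonds already present: S4-C7 rises to a double bond, C1-C7 drops to a single bond, C6-C1 rises to a double bond, C8-C6 drops to a single bond, and C2-C8 rises to a double bond. The changed group sits on C7, next to S4, one atom away from the breaking bond. Each product is an open chain with a carbon-sulfur double bond at C7 and two methyl groups at the far end on C2, and it keeps the ethoxy or propanoyl group on C7.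

Both kinds of energy rest on the geometries computed at B3LYP-D3(BJ)/def2-SVP, and the harmonic frequencies are computed there too; the level B3LYP-D3(BJ)/def2-SVP and the gas phase hold for every barrier here; two barriers that lie 1.0 kcal/mol or less apart count as too close to call; both members' barriers are counted from the reactant at its lowest located minimum; a zero-point-corrected energy holds the electronic energy and the zero-point energy of the harmonic vibrations. In electronic energy the barrier is 16.4 kcal/mol for the ethoxy member and 23.8 kcal/mol for the propanoyl member: the two lie 7.4 kcal/mol apart, and the ethoxy member has the lower barrier. In the zero-point-corrected energy the calculation gives 15.2 kcal/mol for the ethoxy member and 22.5 kcal/mol for the propanoyl member; the ethoxy member's is the lower by 7.3 kcal/mol. The barriers move by -1.2 kcal/mol for the ethoxy member and by -1.3 kcal/mol for the propanoyl member between electronic energy and the zero-point-corrected energy: the gap (the propanoyl member's barrier less the ethoxy member's) goes from +7.4 kcal/mol to +7.3 kcal/mol and so moves by 0.1 kcal/mol. For the 263 pairs counted in this class, which 242 reactions make up, the sizes of the moves have these medians: 1.3 kcal/mol for a barrier, 0.1 kcal/mol for a gap; for eight of ten gaps the move is 0.2 kcal/mol or less; 160 of the pairs have a gap that is called in electronic energy: in the zero-point-corrected energy the order is kept in 158 of these, turned round in none and too close to call in 2; this pair is one of those counted. Turning to a further pair of the class, take the gap in electronic energy as the estimate of the gap in the zero-point-corrected energy, usually to within 0.2 kcal/mol; a barrier by itself moves by 1.3 kcal/mol in the median, at least twice as far as a gap (0.1 kcal/mol); these numbers are on the change of the kind of energy alone, not on how true the harmonic treatment is. Here the gap moves by 0.1 kcal/mol and so lies within the 0.2 kcal/mol that eight of ten keep; the order of the two holds, with the ethoxy member the lower in electronic energy as in the zero-point-corrected energy.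

How often such an estimate holds was counted on some computed cases of the class; for further cases it may hold less often.

On the same geometries the more reliable ωB97M-V/def2-TZVP gives electronic barriers of 25.4 kcal/mol for the ethoxy member and 31.5 kcal/mol for the propanoyl member.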